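On seeing the two structures, the forecaster pictured a single four-centre swap of partners. Put the drawings side by side yourself: the reactant is `C[O:3][CH2:8][NH:1][NH:4]C` and the product is `C[O:3][NH:1][CH2:8][NH:4]C`. What has to change between them? C8-O3 breaks and N1-N4 breaks, while C8-N4 forms and N1-O3 forms. The four reacting atoms make up a ring of four atoms at the transition state, and the two methyl groups keep their places on O3 and N4 on both sides.

How did the reasoning go on from there? The forecaster argued that an exchange of two single bonds around so small a ring would be electronically disfavoured. It reasoned that the orbitals needed for the new bonds would be the ones being emptied by the breaking bonds, and that the ring should align them poorly. The forecaster thought the lone pairs on the oxygen and on the two nitrogens would ease this somewhat. The methyl groups were thought to be spectators. Even with that help, the forecaster expected a barrier beyond what a thermal process would tolerate.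

And where would the saddle point sit? The forecaster judged the bonds made and the bonds lost to be alike in type, and it thought the two sides should lie close in energy. From that the forecaster concluded that the transition state would be central. It expected the carbon-oxygen bond to be stretched beyond its normal length, and it expected the nitrogen-oxygen bond to be longer than in the product.

Now to the calculation, geometry before anything else. What does the ring look like at the saddle point? The calculation gives C8-N4 at 1.64 Å and N1-O3 at 2.21 Å and C8-O3 at 2.10 Å and N1-N4 at 1.70 Å at the transition state.

You will want to know what those distances mean for the bonding. A word on definitions: the charges are IAO charges and the bond orders are of Wiberg's kind, in the IAO basis, at B3LYP-D3(BJ)/def2-SVP on the data set's geometries. For the two forming bonds, the bond order of N1-O3 at the transition state, 0.23, is smaller than that of C8-N4, 0.68. For the two breaking bonds, the bond order of N1-N4 at the transition state, 0.68, is larger than that of C8-O3, 0.23. How far has each bond changed? On the two bonds at C8: C8-N4 has made 66% of its change in bond order at the transition state, and C8-O3 has made 78% of its change in bond order. On the two bonds at N1: N1-O3 has made 18% of its change in bond order, and N1-N4 has made 34% of its change in bond order. Averaged over the ring, the four forming and breaking bonds have made 49% of their change in bond order on average. The calculation also gives a synchronicity of 0.68 at the transition state. Where does the charge gather? The calculation puts a charge of -0.66 e on O3 at the transition state and a charge of 0.04 e on C8.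

With the geometry in hand, you can ask about heights. The convention comes before the numbers: what follows is electronic energy at B3LYP-D3/TZVP in the gas phase wherever nothing else is named, with each barrier counted from the reactant as the data set optimised it on its own. The energies are the RGD1 data set's own, at B3LYP-D3/TZVP; the set assigned the saddle point to this reaction with a trained classifier and reports no path followed from it at a DFT level; bond orders and charges are ours, at B3LYP-D3(BJ)/def2-SVP on the data set's geometries. How high is the climb? The calculation gives a barrier in electronic energy at B3LYP-D3/TZVP in the gas phase (above the reactant as the data set optimised it on its own) that comes to 84.5 kcal/mol. How do the two sides compare? The calculation gives a reaction energy in electronic energy at B3LYP-D3/TZVP in the gas phase (between the molecules of the two sides, each as the data set optimised it on its own) that comes to 12.2 kcal/mol. At this level, the calculation puts the two sides further apart in energy than the forecaster guessed, with the product higher. For the way back it gives a reverse barrier of 72.3 kcal/mol in electronic energy at B3LYP-D3/TZVP in the gas phase (above the product as the data set optimised it on its own).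

That leaves the verdicts, item by item. On the height: the blind forecast of 58.0 kcal/mol for the barrier in electronic energy at B3LYP-D3/TZVP in the gas phase (above the reactant as the data set optimised it on its own) was 26.5 kcal/mol too low. On the place of the saddle point: the blind forecast that the transition state would be central holds: the saddle point is central. On the forming bond to oxygen: the blind forecast of 1.95 Å for N1-O3 at the transition state was 0.26 Å too short. On the breaking bond to oxygen: the forecast of 2.05 Å for C8-O3 was 0.05 Å too short, which counts as a hit.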